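`COc1ccc(-c2ccc[c:2]([N:6]=[N+:4]=[N-:8])[n:5]2)cc1`

C2 carries the azide group and sits right next to the ring nitrogen N5 of a pyridine. Along the azide chain, N6 is the nitrogen bonded to C2, N4 is the central nitrogen with the formal plus charge, and N8 is the terminal nitrogen with the formal minus charge. On the other side of N5 stands the ring carbon that bears the aryl group, a phenyl ring with a methoxy group para to its link to the pyridine. So N5 has two carbon neighbours, and each of them bears a substituent. The three remaining pyridine carbons each carry a hydrogen. The reactant, with its labels: `COc1ccc(-c2ccc[c:2]([N:6]=[N+:4]=[N-:8])[n:5]2)cc1`.

Now the reaction. A new bond, N5-N8, forms between the ring nitrogen and the terminal azide nitrogen. C2-N6 gains double-bond character. N4-N8 stays in place and ends up as a bond of the new ring. No bond breaks as drawn and no atom leaves, so reactant and product are isomers, and both formal charges of the azide are gone from the drawn product.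

The product, with the same labels: `COc1ccc(-c2ccc[c:2]3[n:6][n:4][n:8][n:5]23)cc1`. It has a five-membered ring of one carbon and four nitrogens, fused to the six-membered ring that was the pyridine. Each of the two rings contains C2 and N5, and N5 is now bonded to C2, to N8 and to the carbon that bears the aryl group. That aryl group stays on its carbon, right beside the fusion, and the methoxy group stays para on the phenyl ring, with nothing changed at either.

This reaction's class has a card, which rests on 40 reactions of our own computing; each is, as drawn, an azide-tetrazole ring closure, and has a path that joins its two ends; all of them start from a 2-azidopyridine with a group at position 6. Energies are electronic energies at ωB97M-V/def2-TZVP//B3LYP-D3(BJ)/def2-SVP in the gas phase; a barrier counts from the minimum at the reactant end of the path. On the card the middle eight tenths of the barriers run from 19.6 kcal/mol to 22.3 kcal/mol, around a median of 20.2 kcal/mol. How far such an estimate carries, the members show: left out in turn and given the median of the others, they are missed by 0.9 kcal/mol on the mean; for 88% of them the estimate lies within two kcal/mol. This reaction's own estimate, made without it, is 20.2 kcal/mol. The barrier from the calculation itself is 19.6 kcal/mol. This barrier lies at the lower edge of the span in which eight of ten of the card's barriers lie. At 0.6 kcal/mol too high, the estimate's miss is about as large as the card's mean error of 0.9 kcal/mol. At the saddle point, for N5-N8 eight of ten of the card's reactions have 1.89 Å to 1.98 Å, the card estimates 1.96 Å, and the calculation gives 1.98 Å. The saddle point is early, judged by how far the bond changes have come.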